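Two bonds to hydrogen have to be made and two have to be broken in `[BH3-:4][NH3+:7].C/[N:3]=[CH:2]/c1ccc(Cl)cc1>>[BH2:4][NH2:7].C[NH:3][CH2:2]c1ccc(Cl)cc1`: H7-N3 and H4-C2 form, while H7-N7 and B4-H4 break. As drawn, from left to right, this step is a transfer of two hydrogens from an amine borane to an imine. The amine borane `[BH3-:4][NH3+:7]` holds boron B4 and nitrogen N7 as direct neighbours. B4 bears three hydrogens, H4 among them, and is drawn with a formal negative charge. N7 also bears three hydrogens, H7 among them, and is drawn with a formal positive charge. Apart from each other, these two atoms carry hydrogen alone, and this partner has no further group at its reacting atoms. The imine `C/[N:3]=[CH:2]/c1ccc(Cl)cc1` has its double bond between C2 and N3, and neither atom is drawn with a charge. C2 bears one hydrogen and an aryl group, a phenyl ring with a chlorine atom para to the point of attachment. N3 bears a methyl group and no hydrogen. The carbon end of the double bond thus carries the aryl group, and the nitrogen end carries the methyl group. Each hydrogen crosses between the partners: H7 leaves N7 and is taken up by N3, and H4 leaves B4 and is taken up by C2. Nitrogen passes a hydrogen to nitrogen, and boron passes one to carbon. The two hydrogens start on neighbouring atoms and arrive on neighbouring atoms. In the same step, C2-N3 drops to a single bond. The imine thereby becomes the secondary amine `C[NH:3][CH2:2]c1ccc(Cl)cc1`. In it N3 bears the methyl group, the former H7 and C2, and C2 is a methylene carbon that holds the former H4, its original hydrogen and the aryl group. Stripped of H4 and H7, the amine borane becomes `[BH2:4][NH2:7]`, in which B4 and N7 each keep two hydrogens and neither atom is drawn with a formal charge. The chlorine atom, the methyl group and the phenyl ring keep all their bonds in the drawn structures. How far have H7-N3, H4-C2, H7-N7 and B4-H4 come at the saddle point of this step? Energies are electronic, at B3LYP-D3(BJ)/def2-SVP in the gas phase, counted from the complex of the two partners; how far a bond has come means the share made of its change in Wiberg bond order between the path's two ends. This step's barrier is 19.1 kcal/mol and its reaction energy -18.2 kcal/mol. The saddle point in numbers: H7-N3 1.27 Å (bond order 0.47), H4-C2 1.64 Å (bond order 0.26), H7-N7 1.32 Å (bond order 0.44) and B4-H4 1.33 Å (bond order 0.65). On the mean the four forming and breaking bonds have come 38% of their way at the saddle point; the 36 steps of its class computed alike show a median of 38%, eight of ten between 36% and 41%: this step lies inside that span. These steps split at their median reaction energy, -19.1 kcal/mol: the more downhill half has its saddle points at a median of 38%, the other half at 38%: in this class the two halves do not part clearly; this step is of the less downhill half. The 87 classes computed alike, cut in three by their median reaction energies: in the most downhill third (-107.9 kcal/mol to -31.5 kcal/mol) the classes' saddle points lie at a median of 27%, in the middle third at 39%, in the third at the uphill end (-9.5 kcal/mol to +39.7 kcal/mol) at 51%; this step's class, at -19.1 kcal/mol, is of the middle third; for related steps textbooks know this direction, the more downhill the earlier the saddle point, as the Hammond postulate.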